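`C[Si](C)(C)[N:4]=[N+:2]=[N-:8].COC[CH:9]=[CH2:3]>>COC[C@H:9]1[N:8]=[N:2][N:4]([Si](C)(C)C)[CH2:3]1`

`C[Si](C)(C)[N:4]=[N+:2]=[N-:8].N#C[CH:9]=[CH2:3]>>C[Si](C)(C)[N:4]1[N:2]=[N:8][C@@H:9](C#N)[CH2:3]1`

Read from left to right, both reactions drawn here are of one class: each is a 1,3-dipolar cycloaddition of an azide to an alkene.

The azide is the same in the methoxymethyl member and the cyano member: trimethylsilyl azide, a chain of three nitrogens in which N4 carries the silicon, N2 is the central atom and N8 is the terminal atom. The alkene of each member also has one common feature, a double bond C3-C9 between the methylene end C3 and the monosubstituted carbon C9. Two bonds form in each reaction, N4-C3 and N8-C9. Neither reactant loses an atom, and no connection between atoms is cut. C3-C9 drops to a single bond, and N4-N2 drops to a single bond. The formal charges drawn on N2 and N8 in the azide are absent from the products. The one group that is changed stands directly on C9, a reacting atom and an end of the new bond N8-C9. In the methoxymethyl member, C9 carries a methylene group linked through oxygen to a methyl group; in the cyano member, it carries a carbon triple-bonded to nitrogen. Each product is a triazoline, a five-membered ring running N4, N2, N8, C9, C3 and back to N4. The trimethylsilyl group remains on N4, a double bond joins N2 and N8, and the varied group remains on C9.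

Gaps of 1.0 kcal/mol or less are left uncalled; both levels use one set of geometries, optimised at B3LYP-D3(BJ)/def2-SVP; the zero of both barriers is the separated molecules; electronic energy and the gas phase apply to every barrier here.

The methoxymethyl member comes to a barrier of 23.9 kcal/mol at B3LYP/def2-SVP, the cyano member to one of 21.0 kcal/mol; between the two lies a gap of 2.9 kcal/mol, the cyano member being the lower.

At B3LYP-D3(BJ)/def2-SVP one finds a barrier of 16.6 kcal/mol for the methoxymethyl member and of 14.7 kcal/mol for the cyano member; the gap is 1.9 kcal/mol, and the lower barrier is the cyano member's.

With the change of level the methoxymethyl member's barrier moves by -7.3 kcal/mol and the cyano member's by -6.3 kcal/mol; the gap between the two, counted as the cyano member's barrier less the methoxymethyl member's, changes from -2.9 kcal/mol to -1.9 kcal/mol, by 1.0 kcal/mol.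

For the 490 pairs counted in this class, which 505 reactions make up, the median size of a barrier's move is 7.5 kcal/mol, that of a gap's move 0.6 kcal/mol; 1.3 kcal/mol or less is the move of eight gaps in ten; counted over the 267 pairs whose gap is called at B3LYP/def2-SVP: the same order at B3LYP-D3(BJ)/def2-SVP in 218, the other order in 1, too close to call in 48; this pair is among those counted.

Turning to a further pair of the class, carry the gap over from B3LYP/def2-SVP to B3LYP-D3(BJ)/def2-SVP unchanged and allow 1.3 kcal/mol, which covers eight cases of ten; a barrier by itself moves by 7.5 kcal/mol in the median, at least twice as far as a gap (0.6 kcal/mol); these numbers are on the change of level alone, not on how true either level is.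

The gap of this pair moves by 1.0 kcal/mol, which lies within the 1.3 kcal/mol that covers eight cases of ten; the order of the two holds, with the cyano member the lower at B3LYP/def2-SVP as at B3LYP-D3(BJ)/def2-SVP.

How often such an estimate holds was counted on some computed cases of the class; for further cases it may hold less often.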